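In `CC[S@+:4]([CH2:8][CH3:3])[CH-:7]c1ccccc1>>[CH2:3]=[CH2:8].CC[S:4][CH2:7]c1ccccc1`, the bond H3-C7 has to form, while H3-C3 and C8-S4 have to break. The reactant carries a positive formal charge on S4 and a negative formal charge on C7, the carbon that also bears the phenyl ring. S4 holds two ethyl groups; C8 and C3 are the two carbons of one of them, with C8 attached to S4 and H3 on the terminal carbon C3. H3 has to pass from C3 to C7, and C8 has to leave S4. C3-C8 rises to a double bond in the departing alkene. S4 stays attached to C7 and to the other ethyl group, and the sulfide that remains is neutral. The step drawn here, read from left to right, is an alpha',beta elimination of a free sulfonium ylide over five centres, the ylide carbon taking the beta hydrogen, giving an alkene and a sulfide.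

The saddle point and the minima on both sides were optimised at B3LYP-D3(BJ)/def2-SVP, and every other level is a single point on those geometries. How high is the saddle point that passes H3 over to C7, and what does each level make of that climb? The level is B3LYP-D3(BJ)/def2-SVP in the gas phase and the energies are given in electronic energy, unless something else is named; a barrier is counted from the reactant at its lowest located minimum. The calculation puts the step at a barrier of 13.1 kcal/mol in electronic energy above the reactant at its lowest located minimum at B3LYP-D3(BJ)/def2-SVP in the gas phase. The second level in the series yields a barrier of 14.3 kcal/mol in electronic energy above the reactant at its lowest located minimum at B3LYP/def2-SVP//B3LYP-D3(BJ)/def2-SVP in the gas phase. The third level brings a barrier of 22.1 kcal/mol in electronic energy above the reactant at its lowest located minimum at ωB97X-D/def2-TZVP//B3LYP-D3(BJ)/def2-SVP in the gas phase.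

What is the energy balance of the whole step? The level of the optimisation gives a reaction energy of -20.7 kcal/mol in electronic energy between the separate, relaxed molecules of the two sides at B3LYP-D3(BJ)/def2-SVP in the gas phase. The second level yields a reaction energy of -24.8 kcal/mol in electronic energy between the separate, relaxed molecules of the two sides at B3LYP/def2-SVP//B3LYP-D3(BJ)/def2-SVP in the gas phase. The third level brings a reaction energy of -20.3 kcal/mol in electronic energy between the separate, relaxed molecules of the two sides at ωB97X-D/def2-TZVP//B3LYP-D3(BJ)/def2-SVP in the gas phase.

How far does each single-point barrier lie from the barrier of the optimisation level? Set against B3LYP-D3(BJ)/def2-SVP, B3LYP/def2-SVP//B3LYP-D3(BJ)/def2-SVP raises the barrier, counted from the reactant at its lowest located minimum, by 1.2 kcal/mol, both in electronic energy in the gas phase. For the third level of the series, set against B3LYP-D3(BJ)/def2-SVP, ωB97X-D/def2-TZVP//B3LYP-D3(BJ)/def2-SVP raises the barrier, counted from the reactant at its lowest located minimum, by 9.0 kcal/mol, both in electronic energy in the gas phase.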